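`FC(F)(F)C[C:9](CC(F)(F)F)=[O+:5][O-:2].C[NH:6]C`

By the time N6 is bonding to C9, where is H6?

The step as drawn is `FC(F)(F)C[C:9](CC(F)(F)F)=[O+:5][O-:2].C[NH:6]C>>C[N:6](C)[C:9](CC(F)(F)F)(CC(F)(F)F)[O:5][OH:2]`. The step drawn here, read from left to right, is an addition of an N-H bond across a carbonyl oxide. Partner A is `[O-:2][O+:5]=[C:9](CC(F)(F)F)CC(F)(F)F`, which bears O2, O5 and C9, and partner B is `C[NH:6]C`, which bears H6 and N6.

Start with what the drawing alone settles. C9 carries two methylene ends, each capped by a trifluoromethyl group, and it is double-bonded to O5, which bears a formal positive charge. O5 is joined to O2, which bears a formal negative charge. N6 carries two methyl groups and H6. Two bonds form, C9-N6 and O2-H6, and N6-H6 breaks, while C9-O5 drops to a single bond. H6 has to travel from N6 to O2. The drawing leaves several things open. Do the three changes keep pace? Which partner supplies electrons? What does it cost to bend each partner into shape?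

The place to look is the saddle point, and the opening check is that it really is one: the calculation has a single imaginary frequency of 165i cm-1 there. What about the geometry? The optimised structure has 2.07 Å for C9-N6 and 1.82 Å for O2-H6 and 1.05 Å for N6-H6 at the transition state. The ends of the path give the yardstick, with N6-H6 measuring 1.02 Å at the reactant end of the path, C9-N6 measuring 1.47 Å at the product end of the path and O2-H6 measuring 0.98 Å.

A length alone leaves open how much of each change is done, and bond orders come next. Here, by bond order is meant the Wiberg bond order in the IAO basis, by charge the IAO charge. Does the new carbon-nitrogen bond keep pace with the transfer of the hydrogen? C9-N6 has made 36% of its change in bond order at the transition state, and O2-H6 has made 12% of its change in bond order. N6-H6 has made 13% of its change in bond order. At the transition state, N6-H6 is less advanced than C9-N6. Of the two bonds to H6, at the transition state, N6-H6 and O2-H6 are about equally far along. Where on the path, then, does the saddle point lie? The three forming and breaking bonds have made 20% of their change in bond order on average at the transition state, and the transition state is early.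

Which partner gives electrons on the way there? Partner B has given up 0.26 e of charge at the transition state, and partner A has taken up 0.26 e of charge at the transition state.

Energies enter now, and their convention has to be fixed. Unless the sentence names something else, read every energy as enthalpy at B3LYP-D3(BJ)/def2-SVP in the gas phase and every barrier as measured from the separated molecules. Which pairing of frontier orbitals has the narrower gap? The gap from the HOMO of partner A to the LUMO of partner B, 8.5 eV, is larger than the gap from the HOMO of partner B to the LUMO of partner A, 3.3 eV. What does the bending cost each partner? The electronic distortion energy of partner B at B3LYP-D3(BJ)/def2-SVP in the gas phase, 1.2 kcal/mol, is smaller than that of partner A, 18.0 kcal/mol. Against that cost stands an electronic interaction energy of -30.2 kcal/mol between the two distorted partners at the transition state at B3LYP-D3(BJ)/def2-SVP in the gas phase.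

How high is the barrier? The climb comes out as a barrier of 2.1 kcal/mol in enthalpy above the complex of the two partners at B3LYP-D3(BJ)/def2-SVP in the gas phase. Beside it stands a barrier of -9.7 kcal/mol in enthalpy above the separated molecules at B3LYP-D3(BJ)/def2-SVP in the gas phase. Keep basis-set superposition in mind: with a double-zeta basis, partners that sit close use each other's basis functions, so the complex and the saddle point both come out a few kcal/mol too low relative to the separated molecules. Counted from the separated molecules this barrier is negative: the two first bind to a complex 11.8 kcal/mol below them, and the saddle point still lies below where they started.

Where does the step end? The calculation closes it with a reaction energy that comes to -42.1 kcal/mol in enthalpy between the separate, relaxed molecules of the two sides at B3LYP-D3(BJ)/def2-SVP in the gas phase.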